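Start at the reactant end of the path, with the whole change drawn out: `C[B@H-:8](Cc1ccccc1)[N+:5](C)=[CH2:9]>>C[B:8](Cc1ccccc1)[N:5](C)[CH3:9]`. As drawn, from left to right, this step is a hydride shift from boron to carbon in the Lewis adduct of a borane and an imine. The step starts from the Lewis adduct of the borane and the imine, and the B-N bond stays; the saddle point and the path are computed here for that adduct alone, in the gas phase.

Now read the drawing the way you read any scheme, left side to right side. On the left, B8 holds four groups: a methyl group, a benzyl group, the hydrogen H8 and N5, and it carries the formal minus charge. N5 carries the formal plus charge, so the two charges sit on neighbouring atoms. The neighbours of N5 are B8, a methyl group and the methylene carbon C9, and C9-N5 is drawn as a double bond. C9 has two hydrogens on the left. On the right both formal charges are gone. B8 holds three groups: the methyl group, the benzyl group and N5. N5 has the same three neighbours, and C9 carries three hydrogens, so it has become a plain methyl group on nitrogen. The ring of the benzyl group has six carbons and is drawn alike on the two sides. H8-C9 forms, B8-H8 breaks, and C9-N5 drops to a single bond. The chain B8, N5, C9 has three atoms, and H8 is drawn on one end of it on the left and on the other end on the right.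

Energies are needed from here on. Here the level is B3LYP-D3(BJ)/def2-SVP in the gas phase, energies are told in electronic energy and a barrier is measured from the minimum at the reactant end of the path, save where something else is named. The bond orders are of Wiberg's kind, in the IAO basis and the charges are IAO charges.

Watch H8 between B8 and C9: the point at 2% of the stretch of the path in which the bonds change has an electronic energy at B3LYP-D3(BJ)/def2-SVP in the gas phase of 28.7 kcal/mol above the minimum at the reactant end of the path, with 2.14 Å for H8-C9 (bond order 0.04), 1.24 Å for B8-H8 (0.87).

How high is the barrier for moving H8 from B8 to C9? The climb comes out as a barrier that comes to 30.1 kcal/mol in electronic energy above the minimum at the reactant end of the path at B3LYP-D3(BJ)/def2-SVP in the gas phase. Beside it stands a barrier that comes to 28.9 kcal/mol in electronic energy above the minimum at the reactant end of the path at ωB97M-V/def2-TZVP//B3LYP-D3(BJ)/def2-SVP in the gas phase.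

The transition state is the next thing to place on the way from B8 to C9. Where does the transition state lie? The two forming and breaking bonds have made 15% of their change in bond order at the transition state, on average: by that measure (under 40% early, over 60% late) it is early; where it lies on the way, in per cent of the stretch, is another measure. On that other measure, 22% of the stretch of the path in which the bonds change lies before the transition state. The path has a single stage.

The atom to keep an eye on from here is C9, which takes up H8. Now follow H8 on toward C9: the point at 98% of the stretch of the path in which the bonds change has an electronic energy at B3LYP-D3(BJ)/def2-SVP in the gas phase of 1.4 kcal/mol below the minimum at the reactant end of the path, with 1.12 Å for H8-C9 (bond order 0.89), 2.00 Å for B8-H8 (0.04).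

At 98% of that stretch the path is not yet at its end: the energy there lies 28.7 kcal/mol above the minimum at the product end of the path. Over the whole step the calculation finds a reaction energy that comes to -30.1 kcal/mol in electronic energy between the minima at the two ends of the path at B3LYP-D3(BJ)/def2-SVP in the gas phase.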